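`CC[C:7](CC)([CH2:2]C=O)[Se@@:5](C)=[O:3]`

Two ethyl groups and the selenium atom Se5 sit on C7, and next to C7 stands C2, a methylene carbon that bears an aldehyde group, in the reaction as drawn: `CC[C:7](CC)([CH2:2]C=O)[Se@@:5](C)=[O:3]>>CC[C:7](CC)=[CH:2]C=O.C[Se:5][OH:3]`. The step drawn here, read from left to right, is a selenoxide syn elimination. The reactant `CC[C:7](CC)([CH2:2]C=O)[Se@@:5](C)=[O:3]` has Se5 bonded to C7, to a methyl group and, by a drawn double bond, to O3, and Se5 is drawn with a defined configuration. H2 is one of the two hydrogens on C2. H2 passes from C2 to O3: the H2-C2 bond breaks and the H2-O3 bond forms. The C7-Se5 bond breaks as well, and C2-C7, single in the reactant, rises to a double bond. The selenium-oxygen bond is drawn double in the reactant and single in the product. Two molecules result. One is `CC[C:7](=[CH:2]C=O)CC`, an unsaturated aldehyde whose carbon-carbon double bond stands directly beside the aldehyde carbonyl group. The other is `C[Se:5][OH:3]`, in which Se5 carries the methyl group and a hydroxyl group made of O3 and the former H2. The geometries are those optimised in the gas phase, and a solvent model enters by single-point energies on them; the zero of every barrier is the reactant at its lowest located minimum; all barriers rest on electronic energies from B3LYP-D3(BJ)/def2-SVP. For this step a barrier of 8.4 kcal/mol in a conductor-like polarizable continuum model of acetonitrile stands beside one of 7.8 kcal/mol in the SMD (solvation model based on density) continuum model of acetonitrile; that makes a shift of -0.6 kcal/mol. Looking at all 148 counted steps of this class, a median shift of -0.4 kcal/mol is found, and a span of -0.7 kcal/mol to -0.1 kcal/mol for eight of ten; this step does not belong to those counted and lies within that span. With a further step of the class in view, take 0.4 kcal/mol off its barrier in the conductor-like model of acetonitrile to estimate the one in the SMD model of acetonitrile; that estimate has a margin of 0.3 kcal/mol (so far does the span reach from its median); the margin is as wide as the shift scatters in the class and says nothing of a model's accuracy; more than half of the median shift is margin here (0.3 kcal/mol of 0.4 kcal/mol): the direction carries to a further step, the size much less so. For the step at hand, 8.4 kcal/mol less 0.4 kcal/mol gives 8.0 kcal/mol; in the SMD model of acetonitrile the calculation finds 7.8 kcal/mol, so that 0.2 kcal/mol lies between the two, inside the margin; without the 0.4 kcal/mol of the rule the gap is 0.6 kcal/mol.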